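Which groups sit at the reacting atoms of the step `C[Si](C)(C)Oc1ccc(-[c:9]2[n:3][s:4][c:6](=O)[o:7]2)cc1>>C[Si](C)(C)Oc1ccc([C:9]#[N+:3][S-:4])cc1.O=[C:6]=[O:7]`?

As drawn, from left to right, this step is a loss of carbon dioxide from a 1,3,4-oxathiazol-2-one to a nitrile sulfide.

What does the left side hold? It holds one molecule, built on a five-membered ring of one sulfur, one nitrogen, one oxygen and two carbons. Going round that ring, C9 is bonded to N3, N3 to S4, S4 to C6, C6 to O7, and O7 back to C9. Outside the ring, C9 carries a benzene ring, and a trimethylsilyloxy group stands on that benzene ring at the position para to C9. C6 carries a doubly bonded oxygen outside the ring. None of the five ring atoms carries a hydrogen.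

What stands on the right side? It holds two molecules. One is the nitrile sulfide, an open chain of C9, N3 and S4 on the benzene ring, with a formal positive charge on N3 and a formal negative charge on the terminal S4. The other is carbon dioxide, in which C6 holds O7 and the oxygen that stood outside the ring, each by a double bond.

Which bonds are gone, and which are new? Two ring bonds break: C9-O7 and S4-C6. No pair of atoms that stood apart on the left side becomes bonded on the right side. The new bonding lies between atoms already joined: C6-O7 rises to a double bond, and C9-N3 is drawn as a triple bond on the right side.

Reaction energies are differences between the separate, relaxed molecules of the two sides; all energies are electronic energies in the gas phase; the geometries come from B3LYP-D3(BJ)/def2-SVP and stay the same at both levels.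

From B3LYP-D3(BJ)/def2-SVP to ωB97M-V/def2-TZVP this step's reaction energy goes from 14.7 kcal/mol to 21.7 kcal/mol, a shift of +7.0 kcal/mol.

Within the class, over 261 counted steps, the median shift is +7.5 kcal/mol, with eight of ten between +6.1 kcal/mol and +9.0 kcal/mol; this step, one of those counted, lies inside that span.

With a further step of this class in hand, the estimate of the reaction energy at ωB97M-V/def2-TZVP is the value at B3LYP-D3(BJ)/def2-SVP plus 7.5 kcal/mol, give or take 1.5 kcal/mol (how far the span above reaches from its median); the margin is on the shift between the two levels alone, not on how accurate either level is.

Worked on this step, 14.7 kcal/mol plus 7.5 kcal/mol makes 22.2 kcal/mol, where ωB97M-V/def2-TZVP gives 21.7 kcal/mol; the difference, 0.5 kcal/mol, is inside the margin.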